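A: `[Pd:1]([Cl:3])([C@H:6]([CH2:5]c1cc(ccc1CNC(=O)c1ccc(cc1)OC)NS(C)(=O)=O)C(OC)=O)<-[P:2](C)(C(C)(C)C)C(C)(C)C>>[PdH:1]<-1(<-[P:2](C(C)(C)C)(C(C)(C)C)C)([Cl:3])<-[CH:5](c2c(ccc(c2)NS(=O)(=O)C)CNC(c2ccc(cc2)OC)=O)=[CH:6]1C(=O)OC` I begin at the methoxy group on the first benzene ring. Across that ring sits an amide carbonyl, and the amide nitrogen leads through a methylene to a second benzene ring.

B: That second ring also carries a methanesulfonylamino group, across from the methylene. Next to the methylene, the ring holds C5, which carries H5 and a second hydrogen. C5 is bonded to C6, and C6 bears a methyl ester, a hydrogen and finally Pd1.

A: Then we have reached the metal. At the start Pd1 holds di-tert-butylmethylphosphine and chloride.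

B: Where do our structures and energies come from?

A: The source of both geometries and energies is OrbMol v2 (a neural network potential).

B: What happens along this step?

A: The step is the loss of a beta hydrogen from a palladium alkyl to the metal. By the drawing, Pd1-H5 forms, and C5-H5 breaks; C5 joins Pd1 as part of the bound alkene.

B: Is anything already touching the metal at the start, beyond the drawn bonds?

A: At the start H5 and C5 are held by Pd1 in an agostic contact that is not drawn.

B: How are the groups arranged around Pd1?

A: On Pd1, C6 lies opposite P2 at the start and the former H5 opposite Cl3 at the end; rearranged forms were left out.

B: And how do the aryl group and the ester sit in the end form?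

A: At the end the two groups on the bound alkene stand on one side of the double bond.

B: Let us follow H5 along the path.

A: In the reactant form C5-H5 is 1.22 Å, at the transition state 1.66 Å. Pd1-H5 is 1.55 Å at the saddle point and 1.52 Å in the product form. The angle C5-H5-Pd1 is 88° at the transition state and 73° in the product form.

B: Now the two carbons.

A: Pd1-C5 is 2.27 Å in the reactant form and 2.24 Å at the saddle. Pd1-C6 passes from 2.05 Å in the reactant form to 2.14 Å in the transition structure and to 2.25 Å in the product form. At the transition state C6-C5 reads 1.41 Å; it is 1.48 Å in the reactant form and 1.37 Å in the product form.

B: What do the chloride and the phosphine do meanwhile?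

A: Pd1-Cl3 goes from 2.32 Å through 2.37 Å at the saddle point to 2.41 Å. In the reactant form Pd1-P2 is 2.36 Å, at the saddle point 2.31 Å, in the product form 2.28 Å.

B: Before the energies, what stands behind them?

A: OrbMol v2 aims to copy ωB97M-V/def2-TZVPD, and a small network taught at that level on similar steps corrected the electronic energies.

B: And what do the bare figures denote?

A: Barriers count from the first minimum, in gas-phase electronic energy, if nothing else is said.

B: What does the step cost?

A: The path climbs a barrier of 2.6 kcal/mol in electronic energy. The path was traced from one initial conformer. End minus start comes to 0.5 kcal/mol in electronic energy, and the two count as level. In one direction, forward or back, the barrier is near the error of the method.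

B: What do these electronic figures leave out?

A: The electronic energies hold no zero-point energy, and a hydrogen moves in this step.

B: Where do the free energies get their thermal part?

A: The thermal terms were taken from the potential without the correction. The path then costs 1.7 kcal/mol as the free energy of activation at 298 K and one atmosphere (Grimme's treatment of low modes). In free energy at 298 K the end lies at 0.2 kcal/mol against the start.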